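Read `FC(F)(F)C(F)(F)[C:9]1=[CH:7][CH2:2][CH2:3]1>>FC(F)(F)C(F)(F)[C:9]([CH:7]=[CH2:2])=[CH2:3]` and name the bonds that have to be made and broken: C2-C3, C2-C7, C9-C3 and C7-C9. As drawn, from left to right, this step is an electrocyclic ring opening of a cyclobutene.

What stands on the left? A ring of four carbon atoms, running from C9 to C7 to C2 to C3 and back to C9. You find its one double bond between C9 and C7, and C2 and C3 are the two methylene carbons of the ring, joined to each other by a single bond. What sits on the reacting atoms? C7 carries one hydrogen, C2 and C3 carry two hydrogens each, and C9 carries the one substituent of the ring, a pentafluoroethyl group. That group is a chain of two carbon atoms with five fluorines, two on the carbon attached to C9 and three on the outer carbon. It keeps all its own bonds as drawn.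

Now go round the ring. Which bond is lost? C2-C3 breaks, and the ring opens there. C7-C9 drops to a single bond. C2-C7 rises to a double bond, and C9-C3 rises to a double bond. What do you hold on the right? An open chain of four carbons in the order C3, C9, C7, C2, with two double bonds joined through the single bond C7-C9. C3 and C2 are now methylene ends, and C9, an inner carbon of the new diene, bears the pentafluoroethyl group.

Geometries from B3LYP-D3(BJ)/def2-SVP; on them electronic energies in the gas phase, barriers from the reactant at its lowest located minimum. This step's barrier is 35.2 kcal/mol at B3LYP-D3(BJ)/def2-SVP and 33.4 kcal/mol at B3LYP-D3(BJ)/def2-TZVP: it moves by -1.8 kcal/mol. The class's own record, 208 steps computed alike: a median move of -2.1 kcal/mol, eight of ten from -2.4 kcal/mol to -1.6 kcal/mol: this step lies inside that span. What to allow for on a next step of this class computed alike: 0.5 kcal/mol around the barrier at B3LYP-D3(BJ)/def2-SVP with the class's median added, as in eight of ten or more of these steps. For this step the sum is 33.1 kcal/mol and the barrier at B3LYP-D3(BJ)/def2-TZVP 33.4 kcal/mol: 0.3 kcal/mol apart, within the allowance.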